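`O=[S@@:4]1[CH2:2][CH:8]=[CH:9][CH2:1][O:6]1>>O=[S:4]=[O:6].[CH2:2]=[CH:8][CH:9]=[CH2:1]`

`O=[S@:4]1[CH2:2][C:8](Oc2ccccc2)=[CH:9][CH2:1][O:6]1>>O=[S:4]=[O:6].c1ccc(O[C:8](=[CH2:2])[CH:9]=[CH2:1])cc1`

The two reactions drawn here belong to one class: read from left to right, each is a retro-hetero-Diels-Alder loss of sulfur dioxide from a sultine to a diene.

In both reactions the same six-membered ring comes apart. Going round it one meets S4, C2, C8, C9, C1 and O6, and O6 closes back onto S4. A second oxygen is doubly bonded to S4, and a carbon-carbon double bond joins C8 and C9. The hydrogen member is this ring with a hydrogen on C8. In the phenoxy member a phenyl ring, tied through an oxygen, stands on C8 in place of that hydrogen, and this is the one change in the drawing apart from the opposite configuration at S4, which does not affect the barrier. Two bonds break in each reaction, C2-S4 and C1-O6, and no new connection between atoms forms. In the carbon chain, C2-C8 rises to a double bond, C9-C1 rises to a double bond, and C8-C9 drops to a single bond. At the sulfur, O6-S4 rises to a double bond. C8 keeps its three neighbours, and the phenoxy group stands on this atom, where no bond breaks, directly next to C2, whose bond to S4 breaks. Sulfur dioxide leaves in both cases. The hydrogen member gives butadiene, and the phenoxy member gives the same diene with the phenoxy group on C8, one of its inner carbons.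

Both kinds of energy rest on the geometries computed at B3LYP-D3(BJ)/def2-SVP, and the harmonic frequencies are computed there too; the numbers compared are barriers at B3LYP-D3(BJ)/def2-SVP in the gas phase; two barriers that lie 1.0 kcal/mol or less apart count as too close to call; for either member a barrier is the height above the reactant at its lowest located minimum; the free energies are for 298.15 K, each molecule taken as an ideal gas at 1 atm. The barriers in electronic energy are 21.5 kcal/mol for the hydrogen member and 17.7 kcal/mol for the phenoxy member: the two lie 3.8 kcal/mol apart, and the phenoxy member has the lower barrier. The hydrogen member's barrier stands at 19.5 kcal/mol and the phenoxy member's at 15.8 kcal/mol in free energy: the two lie 3.7 kcal/mol apart, and the phenoxy member has the lower barrier. The change from electronic energy to free energy moves the hydrogen member's barrier by -2.0 kcal/mol and the phenoxy member's by -1.9 kcal/mol; taken as the phenoxy member's barrier less the hydrogen member's, the gap is -3.8 kcal/mol in electronic energy and -3.7 kcal/mol in free energy, a move of 0.1 kcal/mol. With 240 pairs of 221 reactions of this class counted, a gap moves by 0.3 kcal/mol in the median where a barrier moves by 2.0 kcal/mol (sizes alone), and by 0.6 kcal/mol or less in eight pairs of ten; among the 117 pairs with a called gap in electronic energy the order is the same in free energy for 109, the other way round for none and too close to call for 8; the count holds this pair too. Should a further pair of this class come up, the gap in free energy is usually found within 0.6 kcal/mol of the gap in electronic energy; a barrier by itself moves by 2.0 kcal/mol in the median, at least twice as far as a gap (0.3 kcal/mol); what is counted is how the change of the kind of energy carries through a pair, not the error of the harmonic treatment. The gap of this pair moves by 0.1 kcal/mol, which lies within the 0.6 kcal/mol of eight in ten; and the order stands: the lower barrier is the phenoxy member's in electronic energy and in free energy.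

How often such an estimate holds was counted on some computed cases of the class; for further cases it may hold less often.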